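In `O=c1o[cH:6][cH:3][cH:4][cH:2]1.c1csc([CH:1]=[CH2:9])n1>>O=C1O[C@@H:6]2[CH:3]=[CH:4][C@H:2]1[C@@H:1](c1nccs1)[CH2:9]2` the bonds to be made are C2-C1 and C6-C9, and no atom pair loses its bond. As drawn, from left to right, this step is a Diels-Alder reaction of a 2-pyrone with an alkene. The pyrone `O=c1[cH:2][cH:4][cH:3][cH:6]o1` is a six-membered ring of five carbons and one oxygen, with a carbonyl group at the carbon between the ring oxygen and C2. Its reacting ends are C2, which bears a hydrogen and is bonded to the carbonyl carbon, and C6, which bears a hydrogen and is bonded to the ring oxygen. The alkene `[CH2:9]=[CH:1]c1nccs1` has C1, which bears a hydrogen and a thiazole ring joined through the carbon between sulfur and nitrogen, and C9, a methylene end. C1-C9 drops to a single bond. In the pyrone ring, C2-C4 and C3-C6 drop to single bonds, and C4-C3 rises to a double bond. The product `O=C1O[C@@H:6]2[CH:3]=[CH:4][C@H:2]1[C@@H:1](c1nccs1)[CH2:9]2` has a new six-membered carbocycle made of C2, C4, C3, C6, C9 and C1, with the carbonyl carbon and the ring oxygen as a two-atom ester bridge between C2 and C6. Counted from the separated molecules: electronic energies, gas phase, geometries from B3LYP-D3(BJ)/def2-SVP throughout. The barrier of this step: 16.8 kcal/mol at M06-2X/def2-TZVP; 17.1 kcal/mol at ωB97M-V/def2-TZVP; the move, +0.3 kcal/mol. That move has a median of +0.1 kcal/mol in its class (180 steps computed alike) and runs from -0.3 kcal/mol to +0.4 kcal/mol in eight of ten: this step lies inside that span. In the median the class hardly moves, by +0.1 kcal/mol: what matters is the allowance; the barrier at ωB97M-V/def2-TZVP of a next step computed alike is estimated by its barrier at M06-2X/def2-TZVP with the class's median added, give or take 0.4 kcal/mol: eight of ten or more of the counted steps lay inside. This step's own barriers, 16.8 kcal/mol at M06-2X/def2-TZVP and 17.1 kcal/mol at ωB97M-V/def2-TZVP, differ by 0.3 kcal/mol; the class's median added gives a sum of 16.9 kcal/mol, 0.2 kcal/mol away: within the allowance. None of the 180 steps counted is this step.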